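`C/[N:7]=[C:3](\C(F)(F)F)[O:9][c:4]1ccccc1>>C[N:7]([C:3](C(F)(F)F)=[O:9])[c:4]1ccccc1`
`C/[N:7]=[C:3](\c1ccc(C#N)cc1)[O:9][c:4]1ccccc1>>C[N:7]([C:3](c1ccc(C#N)cc1)=[O:9])[c:4]1ccccc1`
As drawn, from left to right, either reaction is a Chapman rearrangement.

The single change between the two structures lies in the group on C3: the trifluoromethyl member carries a trifluoromethyl group there, and the 4-cyanophenyl member carries a benzene ring with a cyano group para to the ring carbon bonded to C3. Each reactant is an imidate. C3 is bonded to the varied group, to O9 and, by a double bond, to N7; N7 bears a methyl group, and O9 bears a phenyl ring through its ring carbon C4. In each reaction the phenyl ring passes from oxygen to nitrogen: C4-N7 forms and C4-O9 breaks. O9-C3 rises to a double bond, and C3-N7 drops to a single bond. The varied group is attached to C3, an atom that, as drawn, forms and breaks no bond and changes only the orders of its bonds to O9 and N7. The group sits next to those two atoms, with C3 between it and each of them, and none of its own atoms takes part in a bond that forms or breaks. The products are tertiary amides: N7 carries the methyl group, the phenyl ring and C3, and C3 carries the varied group and O9 as a carbonyl oxygen. The trifluoromethyl member gives a trifluoroacetamide, and the 4-cyanophenyl member gives a benzamide with the cyano group para to the ring carbon bonded to C3.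

The two barriers have the same kind of zero: the reactant at its lowest located minimum; every barrier below is an electronic energy in the gas phase; gaps of 1.0 kcal/mol or less are left uncalled; no structure is optimised anew for either level: the geometries are those of B3LYP-D3(BJ)/def2-SVP.

For the trifluoromethyl member the barrier at B3LYP-D3(BJ)/def2-SVP is 43.7 kcal/mol, for the 4-cyanophenyl member it is 40.5 kcal/mol; the gap is 3.2 kcal/mol, and the lower barrier is the 4-cyanophenyl member's.

The trifluoromethyl member comes to a barrier of 41.8 kcal/mol at B3LYP-D3(BJ)/def2-TZVP, the 4-cyanophenyl member to one of 40.5 kcal/mol: the 4-cyanophenyl member has the lower barrier, by 1.3 kcal/mol.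

Between B3LYP-D3(BJ)/def2-SVP and B3LYP-D3(BJ)/def2-TZVP the two barriers move by -1.9 kcal/mol (the trifluoromethyl member) and 0.0 kcal/mol (the 4-cyanophenyl member); the gap, the 4-cyanophenyl member's barrier less the trifluoromethyl member's, goes from -3.2 kcal/mol to -1.3 kcal/mol: a move of 1.9 kcal/mol.

Among 178 counted pairs that 132 reactions of the class form, a barrier's move has a median size of 0.6 kcal/mol, a gap's move one of 0.3 kcal/mol, and eight of ten gaps move by no more than 0.7 kcal/mol; the order that is called at B3LYP-D3(BJ)/def2-SVP, in 99 pairs, stands at B3LYP-D3(BJ)/def2-TZVP in 83, is turned round in none and is too close to call in 16; the count takes in this pair too.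

Should a further pair of this class come up, the gap at B3LYP-D3(BJ)/def2-SVP carries over to B3LYP-D3(BJ)/def2-TZVP as it is, within 0.7 kcal/mol in eight cases of ten; a single barrier is another matter: its median move, 0.6 kcal/mol, is at least twice the gap's, 0.3 kcal/mol; these numbers are on the change of level alone, not on how true either level is.

This pair's own move of the gap, 1.9 kcal/mol, lies beyond the 0.7 kcal/mol that covers eight cases of ten; the pair's order holds: the 4-cyanophenyl member has the lower barrier at B3LYP-D3(BJ)/def2-SVP and at B3LYP-D3(BJ)/def2-TZVP.

How often such an estimate holds was counted on some computed cases of the class; for further cases it may hold less often.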